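In `C[C:6](O/[N:9]=[C:5](/C)N)=[CH2:7]>>C[C@:6]12O[N:9]1[C@@:5](C)(N)[CH2:7]2`, C6 bears a methyl group and the oxygen and is doubly bonded to the methylene end C7, while C5 bears a methyl group and an amino group and is doubly bonded to N9. The steps of one class all share one pattern of changing bonds between the same elements; in this step a carbon-carbon bond forms, a carbon-nitrogen bond forms, a carbon-carbon double bond becomes a single bond and a carbon-nitrogen double bond becomes a single bond; the members are steps that start from one molecule, taken from a public data set and computed anew. For the class it counts which bonds change and which of them share an atom, nothing else in the molecule; no member has more than 9 non-hydrogen atoms.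

The reactant is a single open-chain molecule in which the two double bonds, C6-C7 and C5-N9, are linked through one oxygen that joins C6 to N9. C7 carries two hydrogens and N9 carries none. In the step, the methylene end C7 attaches to C5 in the new bond C5-C7, and C6 attaches to N9 in the new bond C6-N9. C6-C7 drops to a single bond, and C5-N9 drops to a single bond. At the saddle point the reacting atoms form a ring of four atoms, in the sequence C5, C7, C6, N9. The product is bicyclic: a four-membered carbon-nitrogen ring shares the C6-N9 bond with a new three-membered ring that contains the oxygen. C5 and C6 are now saturated stereocentres, each bearing four non-hydrogen neighbours, and N9 bears three. Geometries from B3LYP-D3(BJ)/def2-SVP; on them electronic energies in the gas phase, barriers from the minimum at the reactant end of the path. At B3LYP-D3(BJ)/def2-SVP this step's barrier is 76.4 kcal/mol, at ωB97M-V/def2-TZVP 73.2 kcal/mol: a move by -3.2 kcal/mol. Among the 91 steps of its class computed alike the median move is -2.8 kcal/mol; between -6.6 kcal/mol and +1.3 kcal/mol lie eight of ten: this step lies inside that span. Between B3LYP-D3(BJ)/def2-SVP and ωB97M-V/def2-TZVP the class moves by -2.8 kcal/mol in the median, less than the scatter around it: what counts on a next step of this class computed alike is the allowance, 4.1 kcal/mol around the barrier at B3LYP-D3(BJ)/def2-SVP with the median added: it held in eight of ten or more of these steps. Taken as it is, this step's barrier at B3LYP-D3(BJ)/def2-SVP misses the one at ωB97M-V/def2-TZVP by 3.2 kcal/mol; once the median is added the distance is 0.4 kcal/mol (the sum: 73.6 kcal/mol): within the allowance. This step belongs to the 91 steps counted.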